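A: Begin with the drawing, `C[C+:1]1[C@H]([C-:6]=[CH2:3])[NH:2]1>>C[C@@H:1]1[C@H]([C:6]#[CH:3])[NH:2]1`. C1 is a ring carbon of a three-membered ring with N2; it carries a methyl group and a formal positive charge. The neighbouring ring carbon bears a vinyl unit in which C6 has the formal negative charge and C3 is the terminal carbon with two hydrogens, H3 among them.

B: And the product, `C#C[C@@H]1N[C@@H]1C`?

A: There the former H3 stands on C1, both formal charges are gone, and the side chain is a terminal alkyne. So C3-H3 breaks and C1-H3 forms. C6-C3 is drawn double in the reactant and triple in the product.

B: What ring do the reacting atoms make at the saddle point?

A: Five atoms: C3, C6, the ring carbon between, C1 and H3.

B: What would one expect from the structures alone?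

A: The forecaster reasoned that two opposite charges cancel and an alkyne appears. It thought that the cationic carbon should take up hydride readily and that the anionic vinyl unit should give it up easily. The barrier was therefore expected to be low. The forecaster argued that the nitrogen lone pair could steady the cation and so keep the barrier from vanishing.

B: And the geometry?

A: The forecaster reasoned that such a step should have a reactant-like transition state. C3-H3 was expected to be only somewhat stretched, and C1-H3 was expected to be long. The forecaster concluded that the breaking bond would be further along in bond order than the forming one.

B: Then the distances. What does a normal bond to H3 look like on either side?

A: The calculation gives a C3-H3 distance of 1.09 Å in the reactant as the data set optimised it, and for the new bond a C1-H3 distance of 1.09 Å in the product as the data set optimised it.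

B: And at the saddle point?

A: In the calculated geometry C3-H3 at the transition state, 1.57 Å, is longer than C1-H3, 1.49 Å. On the breaking bond: the blind forecast of 1.24 Å for C3-H3 at the transition state was 0.33 Å too short. On the forming bond: the forecast of 1.55 Å for C1-H3 was 0.06 Å too long, which counts as a hit.

B: Lengths are one measure. How far has each bond come in bond order?

A: A definition is needed here: by bond order is meant the Wiberg bond order in the IAO basis, by charge the IAO charge, at B3LYP-D3(BJ)/def2-SVP on the data set's geometries. The calculation finds C3-H3 with a bond order of 0.41 at the transition state and C1-H3 with a bond order of 0.51. On the shares of change: C3-H3 has made 55% of its change in bond order, and C1-H3 has made 53% of its change in bond order.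

B: Which of the two has come further, then?

A: On the two changing bonds: the blind forecast that C3-H3 would be further along than C1-H3 at the transition state does not hold: at the transition state, C3-H3 and C1-H3 are about equally far along. On the position of the transition state: the saddle point is central.

B: What about the bonds that only change in order?

A: The calculation gives C6-C3 with a bond order of 2.27 at the transition state and C1-N2 with a bond order of 1.07.

B: Does the drawn cation show in the charges?

A: The calculation puts 0.02 e on C1 in the reactant as the data set optimised it and -0.31 e on C3. At the saddle point it puts 0.06 e on C1 at the transition state and 0.10 e on H3.

B: Now the energies. Under what convention?

A: For all that comes next, the level is ωB97X-D3/def2-TZVP in the gas phase and the energies are given in electronic energy, unless something else is named; a barrier is counted from the reactant as the data set optimised it. Bond orders, charges and any energy named at B3LYP-D3(BJ)/def2-SVP are ours, on the geometries of the data set of Grambow, Pattanaik and Green; the energies at ωB97X-D3/def2-TZVP are that set's own; it checked that the motion of the imaginary mode fits the bonds that change, and it reports no path followed down from the saddle point. The data set lists this step in the opposite direction: the side told here as the reactant is the one that it lists as the product, and the barrier told here is counted from the data set's own energies of the saddle point and of that side.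

B: How high is the barrier?

A: The calculation gives a 69.7 kcal/mol barrier in electronic energy at ωB97X-D3/def2-TZVP in the gas phase (above the reactant as the data set optimised it). On the barrier: the blind forecast of 5.0 kcal/mol for the barrier in electronic energy at ωB97X-D3/def2-TZVP in the gas phase (above the reactant as the data set optimised it) was 64.7 kcal/mol too low.

B: How do the two sides compare?

A: The calculation gives a -57.8 kcal/mol reaction energy in electronic energy at ωB97X-D3/def2-TZVP in the gas phase (between the two sides as the data set optimised them).

B: And the way back?

A: For the back reaction the calculation gives a reverse barrier in electronic energy at ωB97X-D3/def2-TZVP in the gas phase (above the product as the data set optimised it) that comes to 127.5 kcal/mol.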